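The isopropyl member: `CC(C)[N+:3]([B-:4](F)(F)[CH2:7][CH:2]=[CH2:8])=[CH2:5]>>CC(C)[N:3]([B:4](F)F)[CH2:5][CH2:8][CH:2]=[CH2:7]`

The (methoxycarbonyl)methyl member: `COC(=O)C[N+:3]([B-:4](F)(F)[CH2:7][CH:2]=[CH2:8])=[CH2:5]>>COC(=O)C[N:3]([B:4](F)F)[CH2:5][CH2:8][CH:2]=[CH2:7]`

One class holds both reactions shown: taken from left to right as drawn, either one is a transfer of the allyl group from boron to the imine carbon within the adduct of an allylborane with an imine, over a ring of six, giving an aminoborane.

The two reactions differ at a single position, the group on N3: the isopropyl member carries an isopropyl group there, the (methoxycarbonyl)methyl member a (methoxycarbonyl)methyl group. The left-hand side of each reaction is one overall neutral molecule with two formal charges, plus on N3 and minus on B4. In it, N3 is double-bonded to the methylene carbon C5, and B4 bears two fluorines and an allyl group, attached through C7, whose double bond lies between C2 and C8. The right-hand side is an aminoborane without formal charges, in which N3 bears a chain of four carbons, linked in the sequence C5, C8, C2, C7, with a terminal double bond between C2 and C7. C8-C5 is a new bond of the right-hand side, and C7-B4 is lost. C2-C7 rises to a double bond, while C8-C2 and N3-C5 each drop to a single bond. On both sides the changed group stands on N3, an atom whose bond to C5 changes. In the isopropyl member, the carbon on N3 bears two methyl groups. In the (methoxycarbonyl)methyl member, a methylene carbon stands on N3, and the ester group sits one atom beyond it.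

Both reaction energies are defined alike: the difference between the reactant and the product, each at its lowest located minimum, with the left-hand side subtracted; neither the kind of energy nor the medium changes: each number is an electronic reaction energy in the gas phase; the same structures, those optimised at B3LYP-D3(BJ)/def2-SVP, are used at both levels; which member has the lower, that is the more negative, reaction energy is said only for differences above 1.0 kcal/mol.

At B3LYP-D3(BJ)/def2-SVP the reaction energy of the isopropyl member is -25.1 kcal/mol and that of the (methoxycarbonyl)methyl member -26.1 kcal/mol, 1.0 kcal/mol from each other: no lower member is named.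

Taken at B3LYP-D3(BJ)/def2-TZVP, the reaction energy is -24.1 kcal/mol in the isopropyl member's case and -26.3 kcal/mol in the (methoxycarbonyl)methyl member's, so that the (methoxycarbonyl)methyl member lies 2.2 kcal/mol lower.

Subtracting the isopropyl member's reaction energy from the (methoxycarbonyl)methyl member's gives the energy of a formal exchange: the (methoxycarbonyl)methyl member's reaction forwards, the isopropyl member's backwards.

As the level changes, the isopropyl member's reaction energy shifts by +1.0 kcal/mol, the (methoxycarbonyl)methyl member's by -0.2 kcal/mol; the difference reads -1.0 kcal/mol at B3LYP-D3(BJ)/def2-SVP and -2.2 kcal/mol at B3LYP-D3(BJ)/def2-TZVP and so changes by 1.2 kcal/mol.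

For this class the count runs over 182 pairs, which draw on 134 reactions: a reaction energy shifts by 0.9 kcal/mol in the median, a difference by 0.4 kcal/mol (sizes only); eight in ten differences change by 0.8 kcal/mol at most; for the 102 pairs that can be ranked at B3LYP-D3(BJ)/def2-SVP, the ranking at B3LYP-D3(BJ)/def2-TZVP is the same in 90, reversed in none and too close to call in 12; this pair was itself counted for the class.

For one more pair from the class, take the difference as it stands at B3LYP-D3(BJ)/def2-SVP and use that value at B3LYP-D3(BJ)/def2-TZVP: eight pairs out of ten stay within 0.8 kcal/mol; the ranking is kept in 90 of 102 ranked pairs; a difference changes by 0.4 kcal/mol in the median, a reaction energy on its own shifts by 0.9 kcal/mol: at least twice as much; what is measured is the change of level, not the error of either level.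

In this pair the difference changes by 1.2 kcal/mol, outside the rule's 0.8 kcal/mol; the call is too close at B3LYP-D3(BJ)/def2-SVP; at B3LYP-D3(BJ)/def2-TZVP the lower reaction energy belongs to the (methoxycarbonyl)methyl member.

How often such an estimate holds was counted on some computed cases of the class; for further cases it may hold less often.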